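In `C[C:7]1(C)[S:6][CH:1]=[CH:5][CH:2]=[C:4]1c1ccoc1>>C[C:7](C)=[C:4](c1ccoc1)/[CH:2]=[CH:5]\[CH:1]=[S:6]` the one bond that has to break is S6-C7, and no bond forms. The ring of the reactant has six atoms, S6, C1, C5, C2, C4 and C7. C7 carries two methyl groups, and C4 carries the furan ring, which stands outside the ring that opens. Once S6-C7 is gone, the drawn structures ask for a new arrangement of the double bonds along the chain. S6-C1 rises to a double bond, and C5-C1 drops to a single bond. C2-C5 rises to a double bond, C4-C2 drops to a single bond, and C7-C4 rises to a double bond. The ring of the reactant holds two double bonds, C1-C5 and C2-C4. The open chain holds three, S6-C1, C2-C5 and C7-C4, with sulfur at one end and the carbon bearing the two methyl groups at the other. As drawn, from left to right, this step is a six-electron ring opening of a 2H-thiopyran, in which the bond from sulfur to the saturated ring carbon breaks, to an open-chain thiocarbonyl compound with a cis middle double bond.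

The saddle point and the minima on both sides were optimised at B3LYP-D3(BJ)/def2-SVP, and every other level in this account is a single point on those structures. How high does the saddle point stand above the ring? How far does that number differ from one level to another? What follows is electronic energy at B3LYP-D3(BJ)/def2-SVP in the gas phase wherever nothing else is named, with each barrier counted from the reactant at its lowest located minimum. For the opening of the ring, the calculation finds a barrier in electronic energy above the reactant at its lowest located minimum at B3LYP-D3(BJ)/def2-SVP in the gas phase that comes to 22.6 kcal/mol. The first single point carries a barrier in electronic energy above the reactant at its lowest located minimum at B3LYP/def2-SVP//B3LYP-D3(BJ)/def2-SVP in the gas phase that comes to 22.2 kcal/mol. A second single point brings a barrier in electronic energy above the reactant at its lowest located minimum at M06-2X/def2-TZVP//B3LYP-D3(BJ)/def2-SVP in the gas phase that comes to 29.4 kcal/mol. The third yields a barrier in electronic energy above the reactant at its lowest located minimum at ωB97X-D/def2-SVP//B3LYP-D3(BJ)/def2-SVP in the gas phase that comes to 28.8 kcal/mol.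

Now the open chain against the ring. The optimised minima have a reaction energy of 15.9 kcal/mol in electronic energy between the reactant and the product, each at its lowest located minimum at B3LYP-D3(BJ)/def2-SVP in the gas phase. The first single point carries a reaction energy of 13.0 kcal/mol in electronic energy between the reactant and the product, each at its lowest located minimum at B3LYP/def2-SVP//B3LYP-D3(BJ)/def2-SVP in the gas phase. The second brings a reaction energy of 18.1 kcal/mol in electronic energy between the reactant and the product, each at its lowest located minimum at M06-2X/def2-TZVP//B3LYP-D3(BJ)/def2-SVP in the gas phase. The third yields a reaction energy of 18.5 kcal/mol in electronic energy between the reactant and the product, each at its lowest located minimum at ωB97X-D/def2-SVP//B3LYP-D3(BJ)/def2-SVP in the gas phase.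

Each barrier can now be set beside the one at the level of the geometry. In the same order of levels, at B3LYP-D3(BJ)/def2-SVP, in electronic energy, the D3(BJ) dispersion term moves the barrier, counted from the reactant at its lowest located minimum, by 0.4 kcal/mol, which counts as about the same. Next, in electronic energy in the gas phase, the change from B3LYP-D3(BJ)/def2-SVP to M06-2X/def2-TZVP//B3LYP-D3(BJ)/def2-SVP raises the barrier, counted from the reactant at its lowest located minimum, by 6.8 kcal/mol. For the remaining level, in electronic energy in the gas phase, the change from B3LYP-D3(BJ)/def2-SVP to ωB97X-D/def2-SVP//B3LYP-D3(BJ)/def2-SVP raises the barrier, counted from the reactant at its lowest located minimum, by 6.2 kcal/mol.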